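A: The forecaster could see the structures, the bonds that change, the level, the medium and what was asked, and it could see no number of the calculation. The step it faced is `CO[C@H:4]([CH2:6][CH:7]=[CH2:2])[C:9](F)=[CH2:3]>>CO/[CH:4]=[C:9](/F)[CH2:3][CH2:2][CH:7]=[CH2:6]`. As drawn, from left to right, this step is a Cope rearrangement.

B: Read the drawing for me, then. What sits where?

A: The left side is an open chain. C4 carries the methoxy group and is joined to C6 and to C9. C6 is joined to C7, and C7 is doubly bonded to the methylene end C2. C9 carries the fluorine and is doubly bonded to the methylene end C3.

B: Which bonds must change?

A: C2-C3 forms between the two methylene ends, and C6-C4 breaks. C2-C7 drops to a single bond, and C9-C3 drops to a single bond. C7-C6 rises to a double bond, and C4-C9 rises to a double bond. In the product the methoxy group and the fluorine stand on the double bond C4-C9, and C6 is a methylene end.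

B: And the arrangement of the reacting atoms?

A: C2, C7, C6, C4, C9 and C3 make a ring of six atoms at the transition state. That ring is a boat: the six atoms lie roughly as in the boat form of cyclohexane, and they do not lie as in its chair form.

B: What did the forecaster make of that boat?

A: The forecaster reasoned that the boat would suffer from an unfavourable interaction between C7 and C9. It expected eclipsing along C2-C3 and C6-C4 to add to that penalty.

B: Anything pulling the other way?

A: The forecaster argued that the methoxy group on C4 should lower the barrier. The forecaster judged that the balance of the two would set its figure for the barrier.

B: And the two bonds at the heart of the step?

A: The forecaster reasoned that the oxygen on C4 would stabilise radical or cationic character developing there. It expected C6-C4 to be appreciably stretched at the transition state. It expected C2-C3 to be the shorter of the two.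

B: Then the look of the whole structure?

A: The forecaster concluded that the transition state would be central overall.

B: Turn to the calculation. What convention do its energies carry?

A: The level is PBE0-D3(BJ)/def2-TZVP//B3LYP-D3(BJ)/def2-SVP in the gas phase, the energies are given in electronic energy and a barrier is counted from the minimum at the reactant end of the path, unless something else is named.

B: Is there a saddle point on this path?

A: The optimised structure carries a single imaginary frequency of 495i cm-1. The path runs in one stage. Of the stretching of the two forming and breaking bonds in the imaginary mode, C2-C3 makes up 53%.

B: How high is the climb?

A: Computed for this step, the climb comes out as a barrier of 39.2 kcal/mol above the minimum at the reactant end of the path, in electronic energy at PBE0-D3(BJ)/def2-TZVP//B3LYP-D3(BJ)/def2-SVP in the gas phase. The blind forecast of 37.0 kcal/mol for the barrier in electronic energy above the minimum at the reactant end of the path at PBE0-D3(BJ)/def2-TZVP//B3LYP-D3(BJ)/def2-SVP in the gas phase turned out 2.2 kcal/mol too low.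

B: How do the two ends of the path compare?

A: Here the calculation finds a 0.8 kcal/mol reaction energy between the minima at the two ends of the path, in electronic energy at PBE0-D3(BJ)/def2-TZVP//B3LYP-D3(BJ)/def2-SVP in the gas phase.

B: Now the forming bond, C2-C3.

A: The calculation sets C2-C3 measuring 1.55 Å at the product end of the path beside C2-C3 measuring 2.23 Å at the transition state. The forecast of 2.15 Å for C2-C3 turned out 0.08 Å too short, which counts as a hit.

B: And the breaking bond, C6-C4?

A: The optimised structures place C6-C4 measuring 1.55 Å at the reactant end of the path beside C6-C4 measuring 2.21 Å at the transition state. The forecast of 2.30 Å for C6-C4 turned out 0.09 Å too long, which counts as a hit. C2-C3 at the transition state, 2.23 Å, and C6-C4, 2.21 Å, are about the same.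

B: Is there a second measure beside the lengths?

A: The bond orders are of Wiberg's kind, in the IAO basis and the charges are IAO charges, at B3LYP-D3(BJ)/def2-SVP. The two bonds drawn as forming and breaking show a C2-C3 bond order of 0.38 at the transition state and a C6-C4 bond order of 0.39.

B: And C7-C6 with C4-C9?

A: Those stand at a C7-C6 bond order of 1.46 and a C4-C9 bond order of 1.34. Their neighbours in the ring show a C2-C7 bond order of 1.49 and a C9-C3 bond order of 1.46.

B: How far along does that leave the bonds that form and break?

A: C2-C3 has made 39% of its change in bond order, and C6-C4 has made 59% of its change in bond order. The two forming and breaking bonds have made 49% of their change in bond order on average. The blind forecast that the transition state would be central holds: the saddle point is central.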